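B: Take `N#CC[C@]1([OH:1])C(=O)Nc2ccc(NC(=O)c3ccccc3)cc21.CC(C)[C:7](=O)[n+:8]1ccc(N2CCCC2)cc1.C[C:2](=O)[O-:5]>>CC(C)[C:7](=O)[O:1][C@@]1(CC#N)C(=O)Nc2ccc(NC(=O)c3ccccc3)cc21.C[C:2](=O)[OH:5].c1c[n:8]ccc1N1CCCC1`: at the transition state, which oxygen holds H1, O1 or O5?

A: Let us read the drawing for that. The change drawn is an acyl transfer from an acyl pyridinium ion to an alcohol, with a carboxylate taking the proton.

B: Which bonds change?

A: At C7, O1-C7 forms and C7-N8 breaks. At the proton, H1-O5 forms and O1-H1 breaks.

B: What sits on those atoms?

A: O1 is the hydroxyl oxygen of the substrate. Its carbon lies in a ring and carries the cyanomethyl group, the ring's amide carbonyl carbon and a carbon of the benzene ring. That benzene ring also carries a benzoylamino group, and no drawn bond of that group changes. C7 is a carbonyl carbon with an isopropyl group on it. N8 is the positively charged ring nitrogen of the isobutyryl pyrrolidinopyridinium, with the pyrrolidine ring on the carbon opposite. O5 bears the formal negative charge of the acetate and is bonded to C2, which also bears a second oxygen and a methyl group.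

B: Then the open questions. How long is O1-C7 at the transition state? How long is C7-N8? Where does the proton stand between the two oxygens?

A: For comparison, the optimised structure has an O1-H1 separation of 0.99 Å at the reactant end and C7-N8 at 1.47 Å at the reactant end of the path. The calculation then finds 2.09 Å for O1-C7 and 1.08 Å for H1-O5 and 1.52 Å for C7-N8 and 1.38 Å for O1-H1 at the transition state.

B: And the new bonds, once formed?

A: The computed values are O1-C7 at 1.37 Å at the product end and H1-O5 at 0.98 Å at the end of the path.

B: Can the lengths at the transition state be put in other terms?

A: Yes, and from here on Wiberg bond orders come from GFN2-xTB. For the heavy atoms, the structure has an O1-C7 bond order of 0.26 in the transition state and a C7-N8 bond order of 0.84.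

B: And the proton?

A: There the calculation yields an O1-H1 bond order of 0.22 and an H1-O5 bond order of 0.61.

B: Does the acetate's own carbon-oxygen bond show anything?

A: C2-O5 has a C2-O5 bond order of 1.26.

B: How high is the barrier, then?

A: Barriers count from the reactant-side minimum, in gas-phase electronic energy; in that minimum the molecules form one complex. The geometries and energies rest on a neural network potential, OrbMol v2. The potential was built to copy ωB97M-V with def2-TZVPD. The electronic energies were corrected by a small network taught on related steps at the potential's target DFT level. The computation yields an activation barrier of 10.1 kcal/mol. Only one starting arrangement and conformer of the partners was followed.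

B: And where does the step end?

A: For the whole step, the computed figure is a -9.3 kcal/mol reaction energy between the path's two minima, with the products together as one complex. The electronic energies contain no zero-point energy, while a hydrogen moves in this step. The drawing leaves out a hydrogen bond from a hydrogen on nitrogen of the substrate that stays on its atom to a carboxylate oxygen of the acetate (one bond from C2), present at the start. The path ends with the pyridine off the carbon, and a shallow adduct in between cannot be ruled out at the reference level.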